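`COC(=O)[c:10]1[n:8][n:7][cH:1][n:5][n:9]1.CC(C)[C:6]#[CH:4]`

Two bonds have to be made, C10-C6 and C1-C4, and none has to be broken outright, in this step: `COC(=O)[c:10]1[n:8][n:7][cH:1][n:5][n:9]1.CC(C)[C:6]#[CH:4]>>COC(=O)[C@@:10]12[N:8]=[N:7][C@@H:1]([N:5]=[N:9]1)[CH:4]=[C:6]2C(C)C`. As drawn, from left to right, this step is a Diels-Alder reaction of an azine with an alkyne. The azine is `COC(=O)[c:10]1[n:8][n:7][cH:1][n:5][n:9]1`, a tetrazine: a six-membered ring of four nitrogens and two carbons, with the nitrogens standing in two adjacent pairs. Its carbon C10 carries the methyl ester group and lies between N8 and N9. Its other carbon, C1, carries a hydrogen and lies between N7 and N5. The alkyne is `CC(C)[C:6]#[CH:4]`. Its terminal carbon C4 carries a hydrogen, and its inner carbon C6 carries an isopropyl group. The new bond C10-C6 joins the ring carbon bearing the ester to the alkyne carbon bearing the isopropyl group. The new bond C1-C4 joins the two carbons that each bear a hydrogen. The product side is one molecule, `COC(=O)[C@@:10]12[N:8]=[N:7][C@@H:1]([N:5]=[N:9]1)[CH:4]=[C:6]2C(C)C`, a bicycle with C10 and C1 as its bridgeheads. Three bridges of two atoms each link these bridgeheads: N8 and N7, N9 and N5, and C6 and C4. N8-N7 rises to a double bond, and N9-N5 rises to a double bond. C10-N8, C10-N9, N7-C1 and N5-C1 each drop to a single bond. C6-C4, a triple bond in the alkyne, is drawn as a double bond in the product. Bridgehead C10 is bonded to the ester carbon, N8, N9 and C6, while bridgehead C1 is bonded to its hydrogen, N7, N5 and C4. Each reaction energy is taken between the separate, relaxed molecules of the two sides; the two levels differ in how the energy is computed, not in the structures: the geometries are those of B3LYP-D3(BJ)/def2-SVP; the comparison is of electronic energies in the gas phase. For this step the calculation gives a reaction energy of -43.5 kcal/mol at B3LYP-D3(BJ)/def2-SVP and of -37.7 kcal/mol at B3LYP-D3(BJ)/def2-TZVP; the shift is +5.8 kcal/mol. Within the class, over 182 counted steps, the median shift is +5.2 kcal/mol, with eight of ten between +4.1 kcal/mol and +6.1 kcal/mol; among those counted, this step lies inside that span. For a further step in this class, add 5.2 kcal/mol to its reaction energy at B3LYP-D3(BJ)/def2-SVP to estimate the one at B3LYP-D3(BJ)/def2-TZVP, allowing 1.1 kcal/mol, as far as that span reaches from the median; the margin is on the shift between the two levels alone, not on how accurate either level is. For this step the rule yields -43.5 kcal/mol plus 5.2 kcal/mol, that is -38.3 kcal/mol; the value computed at B3LYP-D3(BJ)/def2-TZVP is -37.7 kcal/mol, a gap of 0.6 kcal/mol, inside the margin; the rule aside, 5.8 kcal/mol separates the value at B3LYP-D3(BJ)/def2-SVP from the value at B3LYP-D3(BJ)/def2-TZVP.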